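What can the drawing alone vouch for? In the ring of `COC(=O)[c:4]1c(=O)o[cH:7][cH:2][cH:5]1`, C4 carries the methyl ester group and stands next to the ring carbonyl carbon, while C7 is joined to the ring oxygen. C5 and C2 lie between these two ends, with C5 bonded to C4 and C2 bonded to C7. In `C/[CH:6]=[CH:9]/C=O`, C6 carries the methyl group and C9 carries the aldehyde group. Drawn in full, the step runs `COC(=O)[c:4]1c(=O)o[cH:7][cH:2][cH:5]1.C/[CH:6]=[CH:9]/C=O>>COC(=O)[C@:4]12C(=O)O[C@H:7]([CH:2]=[CH:5]1)[C@@H:9](C=O)[C@@H:6]2C`.

The step drawn here, read from left to right, is a Diels-Alder reaction of a 2-pyrone with an alkene.

Which atoms meet which? Two bonds form, C4-C6 and C7-C9. C6-C9, C4-C5 and C2-C7 each drop to a single bond, and C5-C2 rises to a double bond.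

The forecaster reasoned that both partners carried electron-withdrawing groups, and that so poor an electronic match should push the barrier up. The forecaster mistook C7 for the nucleophilic end of the diene, though the ester and ring carbonyl on C4 make C7 the electrophilic end. The forecaster expected C7-C9 to form earlier than C4-C6 because both ends of C4-C6 carried a substituent. The forecaster judged that such a mismatched step would have a central transition state. The forecaster pictured a single transition state with no intermediate, so the path should run in one stage.

None of that is taken on trust here, so the terms of the test come next. Charges are IAO charges and bond orders are Wiberg bond orders in the IAO basis. What follows is electronic energy at B3LYP-D3(BJ)/def2-SVP in the gas phase wherever nothing else is named, with each barrier counted from the complex of the two partners.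

Where does the transition state lie? The transition state lies at 49% of the stretch of the path in which the bonds change. How far apart do C4 and C6, and C7 and C9, stand at that point? At 49% of the stretch of the path in which the bonds change the electronic energy at B3LYP-D3(BJ)/def2-SVP in the gas phase is 24.1 kcal/mol above the complex of the two partners, with C4-C6 at 2.24 Å (bond order 0.37), C7-C9 at 2.12 Å (0.42). On the placing of this saddle point, the blind forecast that the transition state would be central holds: the two forming bonds have made 42% of their change in bond order at the transition state, on average: by that measure (under 40% early, over 60% late) it is central; where it lies on the way, in per cent of the stretch, is another measure.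

How high is the climb to it? The calculation gives a barrier in electronic energy above the complex of the two partners at ωB97M-V/def2-TZVP//B3LYP-D3(BJ)/def2-SVP in the gas phase that comes to 25.7 kcal/mol, set beside a barrier in electronic energy above the complex of the two partners at B3LYP-D3(BJ)/def2-SVP in the gas phase that comes to 24.1 kcal/mol. The blind forecast of 28.0 kcal/mol for the barrier in electronic energy above the complex of the two partners at B3LYP-D3(BJ)/def2-SVP in the gas phase was 3.9 kcal/mol too high.

In what sequence do C7-C9 and C4-C6 change? C7-C9 is half changed at 54% of the stretch of the path in which the bonds change, and C4-C6 is half changed at 57% of that stretch. As to the sequence, the blind forecast that C7-C9 would change before C4-C6 along the path stays open: the calculation does not settle it.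

Does the path break into separate stages? The forecast that the path would run in one stage holds: along the path the bonds change in one stage.

What do C4-C6 and C7-C9 look like past the transition state? At 98% of the stretch of the path in which the bonds change the electronic energy at B3LYP-D3(BJ)/def2-SVP in the gas phase is 3.2 kcal/mol below the complex of the two partners, with C4-C6 at 1.74 Å (bond order 0.85), C7-C9 at 1.60 Å (0.92). At 98% of that stretch the path is not yet at its end: the energy there lies 7.1 kcal/mol above the minimum at the product end of the path. The step as a whole comes out with a reaction energy in electronic energy between the minima at the two ends of the path at B3LYP-D3(BJ)/def2-SVP in the gas phase that comes to -10.3 kcal/mol. On the same geometries the more reliable ωB97M-V/def2-TZVP gives this step a reaction energy of -19.0 kcal/mol.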